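On seeing `C[C:8](C)=[S+:6][O-:9].C[Si](C)(C)[C:1]#[CH:7]>>C[Si](C)(C)[C:1]1=[CH:7][C:8](C)(C)[S:6][O:9]1`, the forecaster pictured C8 and O9 as the reactive ends of a three-atom unit. As drawn, from left to right, this step is a 1,3-dipolar cycloaddition of a sulfine (a thiocarbonyl oxide) to an alkyne. Here partner A is `C[C:8](C)=[S+:6][O-:9]`, which bears S6, C8 and O9, and partner B is `[CH:7]#[C:1][Si](C)(C)C`, which bears C1 and C7. In partner A, C8 carries two methyl groups and is double-bonded to S6, S6 bears a formal positive charge, and O9 bears a formal negative charge. In partner B, C1 carries the trimethylsilyl group and C7 carries a hydrogen. Two bonds form, C8-C7 and O9-C1, and the drawn product is a five-membered ring of C1, C7, C8, S6 and O9. C8-S6 drops to a single bond, and the C7-C1 triple bond drops to a double bond. The silyl group ends up on the ring carbon bonded to oxygen, and the two methyl groups end up on the ring carbon bonded to sulfur.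

The forecaster judged C8 to be the more nucleophilic terminus and expected it to attack C7. C7 was thought to be the more electrophilic site, because the silyl group on C1 could stabilize negative charge at the carbon next to it. The oxygen end would be less nucleophilic, and it should lag behind. From this the forecaster expected C8-C7 to be the shorter of the two distances at the transition state. The two methyl groups on C8 should keep that distance from becoming very short. An estimate of the barrier would start from the alkyne, whose linear triple bond would have to bend toward the ring geometry. The silyl group should be only mildly activating. The forecaster reasoned from these two points to a figure for the barrier. On the look of the transition state, the forecaster reasoned that a strongly exothermic step would pull the saddle point toward the reactant side. Bending the alkyne and rehybridizing C8 should keep it from being truly early, and the forecaster concluded that it would be central.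

The optimised saddle point has a single imaginary frequency of 422i cm-1, and the path runs in one stage. How far apart are the reacting ends at this point? Between the two carbons that join, the structure shows C8-C7 at 2.05 Å at the transition state. The forecast of 2.25 Å for C8-C7 was 0.20 Å too long. The oxygen end stands at O9-C1 at 2.40 Å. The forecast of 2.45 Å for O9-C1 was 0.05 Å too long, which counts as a hit. The closed ring has C8-C7 at 1.52 Å at the product end of the path and O9-C1 at 1.37 Å.

How far have the bonds come at the saddle point? Bond orders are Wiberg bond orders in the IAO basis and charges are IAO charges, at B3LYP-D3(BJ)/def2-SVP. The new bonds stand at a C8-C7 bond order of 0.43 at the transition state and an O9-C1 bond order of 0.24. The bonds already present in the partners show a C8-S6 bond order of 1.23, a C7-C1 bond order of 2.47 and an S6-O9 bond order of 1.15. C8-C7 has made 43% of its change in bond order, and O9-C1 has made 23% of its change in bond order. The two forming bonds have made 33% of their change in bond order on average. The blind forecast that the transition state would be central does not hold: the saddle point is early. In the motion across the saddle, C8-C7 makes up 80% of the stretching of the two forming bonds in the imaginary mode, and O9-C1 makes up 20% of the stretching of the two forming bonds in the imaginary mode.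

Which orbital pair lies closer? Partner A has the HOMO of partner A at -6.4 eV at B3LYP-D3(BJ)/def2-SVP and the LUMO of partner A at -1.8 eV at B3LYP-D3(BJ)/def2-SVP. Partner B has the HOMO of partner B at -7.5 eV at B3LYP-D3(BJ)/def2-SVP and the LUMO of partner B at 0.5 eV at B3LYP-D3(BJ)/def2-SVP. Of the two pairings, the gap from the HOMO of partner B to the LUMO of partner A at B3LYP-D3(BJ)/def2-SVP, 5.7 eV, is smaller than the gap from the HOMO of partner A to the LUMO of partner B at B3LYP-D3(BJ)/def2-SVP, 6.8 eV. Partner B has given up 0.05 e of charge at the transition state, and partner A has taken up 0.05 e of charge at the transition state.

The energies come next, and barriers are counted from the complex of the two partners; unless something else is named they are given in electronic energy, in the gas phase, at ωB97M-V/def2-TZVP//B3LYP-D3(BJ)/def2-SVP. What does the saddle point cost each partner? Here the electronic distortion energy of partner B at B3LYP-D3(BJ)/def2-SVP in the gas phase, 8.5 kcal/mol, is smaller than that of partner A, 17.8 kcal/mol. The 17.8 kcal/mol of electronic energy to distort partner A, the 8.5 kcal/mol of electronic energy to distort partner B and the electronic interaction energy of -16.5 kcal/mol between them add up to the barrier of 9.8 kcal/mol in electronic energy above the separated molecules at B3LYP-D3(BJ)/def2-SVP in the gas phase. The same saddle point also has a barrier in electronic energy above the complex of the two partners at B3LYP-D3(BJ)/def2-SVP in the gas phase that comes to 19.3 kcal/mol. Keep basis-set superposition in mind: with a double-zeta basis, partners that sit close use each other's basis functions, so the complex and the saddle point both come out a few kcal/mol too low relative to the separated molecules. For the whole step, the calculation gives a reaction energy in electronic energy between the minima at the two ends of the path at ωB97M-V/def2-TZVP//B3LYP-D3(BJ)/def2-SVP in the gas phase that comes to -35.3 kcal/mol. How high is the climb from the complex? The saddle point stands at a barrier in electronic energy above the complex of the two partners at ωB97M-V/def2-TZVP//B3LYP-D3(BJ)/def2-SVP in the gas phase that comes to 26.9 kcal/mol. The blind forecast of 24.0 kcal/mol for the barrier in electronic energy above the complex of the two partners at ωB97M-V/def2-TZVP//B3LYP-D3(BJ)/def2-SVP in the gas phase was 2.9 kcal/mol too low.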